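`F/[CH:4]=[CH:6]/[CH2:3][B:2](Cl)Cl>>F[C@H:4]([CH:6]=[CH2:3])[B:2](Cl)Cl`

`C[Si](C)(C)/[CH:4]=[CH:6]/[CH2:3][B:2](Cl)Cl>>C[Si](C)(C)[C@H:4]([CH:6]=[CH2:3])[B:2](Cl)Cl`

One class holds both reactions shown: taken from left to right as drawn, either one is a 1,3-borotropic shift of an allylboron compound.

Common to both reactions is a chain of three carbons, C3, C6 and C4, and a boron atom, B2, that bears two chlorine atoms. On the left-hand side of the fluoro member and of the trimethylsilyl member alike, B2 is bonded to the methylene carbon C3, C3 is bonded to C6, and C6 and C4 are joined by a double bond. On the right-hand side of each, B2 stands on C4, and C3 is a methylene end doubly bonded to C6. C4 is there a stereocentre, drawn with a defined configuration in both products.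

The B2-C4 bond is new on the right-hand side, and the B2-C3 bond is lost. C3-C6 rises to a double bond, and C6-C4 drops to a single bond.

The one group changed from member to member is the substituent on C4: a fluorine atom in the fluoro member, and in the trimethylsilyl member a trimethylsilyl group, attached through its silicon atom. On the left-hand side this group sits on C4, an atom whose bonds change, with C6 and C3 between it and B2. On the right-hand side it sits on C4 beside B2, both bonded to that one carbon.

In the solvent model no structure is relaxed again: reactants and products stand as optimised in the gas phase; reaction energies are ranked with their signs, the more negative being the lower, and not ranked at 1.0 kcal/mol or less apart; the reaction energies compared are electronic ones, from the single level B3LYP-D3(BJ)/def2-SVP; for both members the reaction energy is taken between the reactant and the product, each at its lowest located minimum, right-hand side less left-hand side.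

In the gas phase, 4.1 kcal/mol is computed as the reaction energy of the fluoro member, -5.6 kcal/mol as that of the trimethylsilyl member, so that the trimethylsilyl member lies 9.7 kcal/mol lower.

The fluoro member's reaction energy in a conductor-like polarizable continuum model of toluene amounts to 4.0 kcal/mol, the trimethylsilyl member's to -5.8 kcal/mol; the trimethylsilyl member's reaction energy is the lower of the two, by 9.8 kcal/mol.

Run the trimethylsilyl member's reaction forwards and the fluoro member's backwards, on paper: the energy of that exchange is the trimethylsilyl member's reaction energy less the fluoro member's.

From the gas phase to the conductor-like model of toluene, -0.1 kcal/mol is the shift of the fluoro member's reaction energy and -0.2 kcal/mol that of the trimethylsilyl member's; the difference between the two changes by 0.1 kcal/mol, from -9.7 kcal/mol to -9.8 kcal/mol.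

For this class the count runs over 88 pairs, which draw on 89 reactions: signs aside, the median is 0.2 kcal/mol for a reaction energy's shift and 0.2 kcal/mol for a difference's change, and 0.4 kcal/mol bounds the change in eight pairs out of ten; a lower member is named in the gas phase in 69 pairs; in the conductor-like model of toluene that member stays lower in 69, gives way in none, and the call is too close in none; this pair is part of that count.

Looking ahead to the next pair of this class, no correction is applied: the difference in the gas phase is taken over in the conductor-like model of toluene, and eight times out of ten that misses by 0.4 kcal/mol or less; the ranking is kept in 69 of 69 ranked pairs; for a single reaction energy the median shift, 0.2 kcal/mol, is not above the 0.2 kcal/mol by which a difference changes; what is measured is the change of medium, not the error of the continuum model.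

Held against that rule, this pair's difference changes by 0.1 kcal/mol, within the rule's 0.4 kcal/mol; the ranking is the same both times: the trimethylsilyl member lies lower in the gas phase and in the conductor-like model of toluene.

How often such an estimate holds was counted on some computed cases of the class; for further cases it may hold less often.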